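In `O=[C:7]=[C:8](F)F.CC(C)(Cl)[C:6]#[CH:2]>>CC(C)(Cl)[C:6]1=[CH:2][C:7](=O)[C:8]1(F)F` the bonds to make are C8-C6 and C7-C2, and as drawn nothing breaks. C8-C7 drops to a single bond, and C2-C6 drops from a triple to a double bond. The product carries a four-membered ring.

The partner common to both reactions is `O=[C:7]=[C:8](F)F`, and it brings C7 and C8. The other partner brings C2 and C6, and the one change lies there. In the chloro member that partner is `CC(C)(Cl)[C:6]#[CH:2]`; in the isopropyl member it is `CC(C)C(C)(C)[C:6]#[CH:2]`. The changed group stands on the carbon bonded to C6, right next to an atom that gains a bond, and two methyl groups share that carbon in both members. C2, at the end of the alkyne, carries only a hydrogen.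

Swap the chlorine for an isopropyl group at that spot: what happens to the barrier? What happens at C8-C6, the new bond at C6? And what happens at C7-C2, out at the alkyne end?

Energies are given in electronic energy at ωB97M-V/def2-TZVP//B3LYP-D3(BJ)/def2-SVP in the gas phase and a barrier is counted from the separated molecules, unless something else is named. In the calculation, going from the chloro member to the isopropyl member lowers the barrier in electronic energy above the separated molecules at ωB97M-V/def2-TZVP//B3LYP-D3(BJ)/def2-SVP in the gas phase by 1.7 kcal/mol, from 6.4 kcal/mol to 4.7 kcal/mol.

Now the transition state of each member, bond by bond. By bond order is meant the Wiberg bond order in the IAO basis, at B3LYP-D3(BJ)/def2-SVP. The neighbour of the changed group is C6, and the bond to look at next is C8-C6. C8-C6 at the transition state of the isopropyl member, 2.88 Å, is longer than that bond at the transition state of the chloro member, 2.81 Å.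

Then C7-C2: how does it compare with its partner bond inside each structure? C7-C2 at the transition state of the chloro member, 1.98 Å, is shorter than C8-C6, 2.81 Å, and C7-C2 at the transition state of the isopropyl member, 1.99 Å, is shorter than C8-C6, 2.88 Å.

Within its own member, how far has each new bond come? At the transition state of the chloro member, C8-C6 is less advanced than C7-C2, and at the transition state of the isopropyl member, C7-C2 is further along than C8-C6.

What do the two structures show when set side by side? The two members are about the same in the C7-C2 distance, the share of its change in bond order that C8-C6 has made and the share of its change in bond order that C7-C2 has made, all at the transition state. As for the place on the path, the transition state is early in both members.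

Where does the step end? On the product side, the reaction energy in electronic energy between the separate, relaxed molecules of the two sides at ωB97M-V/def2-TZVP//B3LYP-D3(BJ)/def2-SVP in the gas phase for the isopropyl member, -74.6 kcal/mol, is higher than that for the chloro member, -75.8 kcal/mol.

A second set of barriers comes from the calculation that produced the geometries, and there the barrier in electronic energy above the separated molecules at B3LYP-D3(BJ)/def2-SVP in the gas phase for the chloro member, 1.4 kcal/mol, is higher than that for the isopropyl member, -1.0 kcal/mol.

How does the barrier go with the C8-C6 distance at the transition state in this pair?

In this pair the lower barrier in electronic energy above the separated molecules at ωB97M-V/def2-TZVP//B3LYP-D3(BJ)/def2-SVP in the gas phase goes with the longer C8-C6 distance at the transition state.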